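How high is the barrier when these two ketenes join, and how far does that figure depend on the kind of calculation?

Let us start with the groups that the drawing puts on the reacting atoms: `C[CH:2]=[C:9]=O.CO[CH:6]=[C:4]=O>>CO[C@@H:6]1[C:9](=O)[C@@H:2](C)[C:4]1=O`. As drawn, from left to right, this step is a [2+2] cycloaddition of two ketenes to a cyclobutane-1,3-dione.

In `C[CH:2]=[C:9]=O`, methylketene, C2 carries a methyl group and one hydrogen and is double-bonded to C9. C9 carries no hydrogen, and its other double bond goes to oxygen. In `CO[CH:6]=[C:4]=O`, methoxyketene, C6 carries a methoxy group and one hydrogen, which places an oxygen directly on that reacting carbon, and C6 is double-bonded to C4. C4, like C9, carries no hydrogen and has a double bond to oxygen. Each molecule therefore offers one carbon bearing a substituent and a hydrogen, and one carbonyl carbon.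

The labels tell us how the two molecules pair up. Two bonds form, C2-C4 and C9-C6, and each joins the substituted carbon of one molecule to the carbonyl carbon of the other. In the same step, C2-C9 drops to a single bond and C6-C4 drops to a single bond. The carbon-oxygen double bonds at C9 and C4 are drawn alike on both sides of the arrow.

The product holds a new four-membered ring of carbons, running from C2 to C9, on to C6, on to C4 and back to C2. C9 and C4 are now ketone carbons, separated by C2 on one side and C6 on the other. C2 bears its methyl group and hydrogen, and C6 its methoxy group and hydrogen.

Gas phase, electronic energies, barriers from the separated molecules; the geometries come from B3LYP-D3(BJ)/def2-SVP. This step's barrier reads 10.7 kcal/mol at B3LYP/def2-SVP and 5.2 kcal/mol at B3LYP-D3(BJ)/def2-SVP, a move by -5.5 kcal/mol. Over 99 steps of the class, computed alike, that change has a median of -6.1 kcal/mol; its middle eight tenths run from -8.0 kcal/mol to -4.8 kcal/mol: this step lies inside that span. What to allow for on a next step of this class computed alike: 1.9 kcal/mol around the barrier at B3LYP/def2-SVP with the class's median added, as in eight of ten or more of these steps. On this step itself 10.7 kcal/mol with the median added gives 4.6 kcal/mol, 0.6 kcal/mol from the 5.2 kcal/mol at B3LYP-D3(BJ)/def2-SVP: within that allowance.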